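How high is the barrier of the ring closure drawn below, and how does its value depend on the kind of energy and the level of theory quoted?

In the reactant `COC(=O)c1cnc[c:7]([N:3]=[N+:5]=[N-:1])[n:2]1` the azide chain N3, N5, N1 stands on C7, and N1 is its free end. C7 sits next to the ring nitrogen N2, whose other neighbour is the ring carbon that bears the methyl ester group. A second ring nitrogen stands opposite N2 in the six-membered ring. The reaction as drawn is `COC(=O)c1cnc[c:7]([N:3]=[N+:5]=[N-:1])[n:2]1>>COC(=O)c1cnc[c:7]2[n:3][n:5][n:1][n:2]12`. The new bond is N2-N1. The product carries a five-membered ring fused to the six-membered one. The step drawn here, read from left to right, is an azide-tetrazole ring closure.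

The forecaster reasoned that the ester group would pull density off N2 and that the second ring nitrogen would do the same. It reasoned that N2 would then be a poorer nucleophile. The azide would also have to bend on the way to the saddle point. The forecaster concluded that both effects would push the barrier up. The forecaster argued that the same two groups would tip the balance toward the open azide. It expected the closed ring to lie above the azide in electronic energy.

To answer in numbers, what follows is electronic energy at ωB97M-V/def2-TZVP on geometries from B3LYP-D3(BJ)/def2-SVP in the gas phase, with each barrier counted from the reactant at its lowest located minimum, wherever nothing else is named. The ring closure faces a barrier that comes to 21.1 kcal/mol in electronic energy above the reactant at its lowest located minimum at ωB97M-V/def2-TZVP//B3LYP-D3(BJ)/def2-SVP in the gas phase. The blind forecast of 24.0 kcal/mol for the barrier in electronic energy above the reactant at its lowest located minimum at ωB97M-V/def2-TZVP//B3LYP-D3(BJ)/def2-SVP in the gas phase proved 2.9 kcal/mol too high.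

Zero-point energy enters next, and the calculation arrives at a barrier that comes to 20.5 kcal/mol in electronic energy with zero-point energy above the reactant at its lowest located minimum at ωB97M-V/def2-TZVP//B3LYP-D3(BJ)/def2-SVP in the gas phase. Enthalpy is the next kind of energy, with a barrier that comes to 19.9 kcal/mol in enthalpy above the reactant at its lowest located minimum at ωB97M-V/def2-TZVP//B3LYP-D3(BJ)/def2-SVP in the gas phase. Free energy in its harmonic form then yields a barrier that comes to 21.4 kcal/mol in free energy (harmonic, 1 atm) above the reactant at its lowest located minimum at ωB97M-V/def2-TZVP//B3LYP-D3(BJ)/def2-SVP in the gas phase. Treating the low modes after Grimme brings a barrier that comes to 21.2 kcal/mol in free energy (low modes after Grimme, 1 atm) above the reactant at its lowest located minimum at ωB97M-V/def2-TZVP//B3LYP-D3(BJ)/def2-SVP in the gas phase. The standard state of a free energy for a dissolved species is the reference concentration at which that species is counted, in place of a reference pressure. On the molar standard state the harmonic free energy comes with a barrier that comes to 21.4 kcal/mol in free energy (harmonic, 1 M) above the reactant at its lowest located minimum at ωB97M-V/def2-TZVP//B3LYP-D3(BJ)/def2-SVP in the gas phase. The low-mode treatment on that same standard state has a barrier that comes to 21.2 kcal/mol in free energy (low modes after Grimme, 1 M) above the reactant at its lowest located minimum at ωB97M-V/def2-TZVP//B3LYP-D3(BJ)/def2-SVP in the gas phase.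

The level of theory is the remaining question. One set of structures, the saddle point and the minima on both sides as optimised at B3LYP-D3(BJ)/def2-SVP, gives a barrier in electronic energy above the reactant at its lowest located minimum in the gas phase of 21.9 kcal/mol at B3LYP-D3(BJ)/def2-SVP, 18.6 kcal/mol at B3LYP-D3(BJ)/6-31G(d), 22.0 kcal/mol at PBE0-D3(BJ)/def2-SVP, 23.4 kcal/mol at ωB97X-D/def2-SVP and 21.1 kcal/mol at ωB97M-V/def2-TZVP. Set against the geometry's own level, from B3LYP-D3(BJ)/def2-SVP to B3LYP-D3(BJ)/6-31G(d)//B3LYP-D3(BJ)/def2-SVP the barrier, counted from the reactant at its lowest located minimum, falls by 3.3 kcal/mol; both barriers are in electronic energy in the gas phase. Next in the row, from B3LYP-D3(BJ)/def2-SVP to PBE0-D3(BJ)/def2-SVP//B3LYP-D3(BJ)/def2-SVP the barrier, counted from the reactant at its lowest located minimum, moves by 0.1 kcal/mol: the two values count as about the same; both barriers are in electronic energy in the gas phase. At the end of the row, from B3LYP-D3(BJ)/def2-SVP to ωB97X-D/def2-SVP//B3LYP-D3(BJ)/def2-SVP the barrier, counted from the reactant at its lowest located minimum, rises by 1.5 kcal/mol; both barriers are in electronic energy in the gas phase.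

The step leads to the closed ring. The closure has a 0.4 kcal/mol reaction energy in electronic energy between the minima at the two ends of the path at ωB97M-V/def2-TZVP//B3LYP-D3(BJ)/def2-SVP in the gas phase. The path also carries a 0.4 kcal/mol reaction energy in electronic energy between the reactant and the product, each at its lowest located minimum at ωB97M-V/def2-TZVP//B3LYP-D3(BJ)/def2-SVP in the gas phase. The geometry's own level gives a 5.6 kcal/mol reaction energy in electronic energy between the minima at the two ends of the path at B3LYP-D3(BJ)/def2-SVP in the gas phase. The blind forecast of 2.0 kcal/mol for the reaction energy in electronic energy between the reactant and the product, each at its lowest located minimum at ωB97M-V/def2-TZVP//B3LYP-D3(BJ)/def2-SVP in the gas phase proved 1.6 kcal/mol too high, which counts as a hit.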